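Five atoms make up the ring in which the bonds change, and their labels stand in the reaction as drawn: `C=CC[N+:4](=[CH2:6])[O-:2].COB(OC)[C:3]#[CH:1]>>C=CC[N:4]1[CH2:6][C:3](B(OC)OC)=[CH:1][O:2]1`. The step drawn here, read from left to right, is a 1,3-dipolar cycloaddition of a nitrone to an alkyne. Reading the two sides, I see C6, the methylene end of the nitrone, bonding to C3, the alkyne carbon that carries boron. O2 bonds to C1, the alkyne carbon that carries hydrogen. C6-N4 drops to a single bond and C3-C1 drops to a double bond. The formal charges on N4 and O2 are gone on the right-hand side, and the allyl group on N4 is drawn unchanged.

A synthetic chemist wants one figure for this step, but which figure? How high is the saddle point above the two separated molecules? How far does that figure move with the kind of energy, and how far with the method applied to the same geometries?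

To keep the bookkeeping straight, unless the sentence names something else, read every energy as electronic energy at ωB97M-V/def2-TZVP on geometries from B3LYP-D3(BJ)/def2-SVP in the gas phase and every barrier as measured from the separated molecules. The calculation gives a barrier of 10.1 kcal/mol at ωB97M-V/def2-TZVP//B3LYP-D3(BJ)/def2-SVP in the gas phase, in electronic energy, above the separated molecules.

Zero-point energy is the next term to bring in, and the step then shows a barrier of 11.5 kcal/mol at ωB97M-V/def2-TZVP//B3LYP-D3(BJ)/def2-SVP in the gas phase, in electronic energy with zero-point energy, above the separated molecules. Enthalpy comes after that, with a barrier of 11.0 kcal/mol at ωB97M-V/def2-TZVP//B3LYP-D3(BJ)/def2-SVP in the gas phase, in enthalpy, above the separated molecules. The free energy of the step starts from a barrier of 23.9 kcal/mol at ωB97M-V/def2-TZVP//B3LYP-D3(BJ)/def2-SVP in the gas phase, in free energy (harmonic, 1 atm), above the separated molecules. A different treatment of the low modes gives a barrier of 25.2 kcal/mol at ωB97M-V/def2-TZVP//B3LYP-D3(BJ)/def2-SVP in the gas phase, in free energy (low modes after Grimme, 1 atm), above the separated molecules.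

The standard state of a free energy for dissolved molecules is the fixed reference concentration at which each species is taken to be present. With that reference, the step shows a barrier of 22.0 kcal/mol at ωB97M-V/def2-TZVP//B3LYP-D3(BJ)/def2-SVP in the gas phase, in free energy (harmonic, 1 M), above the separated molecules. Combining that reference with the other treatment of the low modes gives a barrier of 23.3 kcal/mol at ωB97M-V/def2-TZVP//B3LYP-D3(BJ)/def2-SVP in the gas phase, in free energy (low modes after Grimme, 1 M), above the separated molecules.

Now the method, with the atoms left where they are. Keeping the structures of the saddle point and of the minima on both sides as B3LYP-D3(BJ)/def2-SVP gave them, the barrier in electronic energy above the separated molecules in the gas phase is 5.2 kcal/mol at B3LYP-D3(BJ)/def2-SVP, 4.4 kcal/mol at B3LYP-D3(BJ)/6-31G(d), 10.7 kcal/mol at M06-2X/def2-TZVP, 3.4 kcal/mol at PBE0-D3(BJ)/def2-SVP and 10.1 kcal/mol at ωB97M-V/def2-TZVP. Each of these can be held against the method that produced the geometries. In one comparison, set against B3LYP-D3(BJ)/def2-SVP, B3LYP-D3(BJ)/6-31G(d)//B3LYP-D3(BJ)/def2-SVP moves the barrier, counted from the separated molecules, by 0.8 kcal/mol: the two values count as about the same; both barriers are in electronic energy in the gas phase. In the next comparison, set against B3LYP-D3(BJ)/def2-SVP, M06-2X/def2-TZVP//B3LYP-D3(BJ)/def2-SVP raises the barrier, counted from the separated molecules, by 5.5 kcal/mol; both barriers are in electronic energy in the gas phase. In the remaining comparison, set against B3LYP-D3(BJ)/def2-SVP, PBE0-D3(BJ)/def2-SVP//B3LYP-D3(BJ)/def2-SVP lowers the barrier, counted from the separated molecules, by 1.8 kcal/mol; both barriers are in electronic energy in the gas phase.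

The step leads to `C=CC[N:4]1[CH2:6][C:3](B(OC)OC)=[CH:1][O:2]1`, whose five-membered ring holds N4, C6, C3, C1 and O2. The path ends with a reaction energy of -41.5 kcal/mol at B3LYP-D3(BJ)/def2-SVP in the gas phase, in electronic energy, between the minima at the two ends of the path. The step has a reaction energy of -43.5 kcal/mol at ωB97M-V/def2-TZVP//B3LYP-D3(BJ)/def2-SVP in the gas phase, in electronic energy, between the minima at the two ends of the path.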